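`[Ni:2](<-[P:6](C)(C(C)(C)C)C(C)(C)C)([CH2:5][CH2:4]c1ccccc1-c1oc(-c2ccc(cc2)S(=O)(=O)N)nn1)[Cl:3]`

Start with the groups that sit next to the metal, and keep your eye on nickel, Ni2, as you read this step: `[Ni:2](<-[P:6](C)(C(C)(C)C)C(C)(C)C)([CH2:5][CH2:4]c1ccccc1-c1oc(-c2ccc(cc2)S(=O)(=O)N)nn1)[Cl:3]>>[NiH:2]<-1(<-[P:6](C)(C(C)(C)C)C(C)(C)C)([Cl:3])<-[CH:4](c2c(-c3oc(-c4ccc(cc4)S(=O)(=O)N)nn3)cccc2)=[CH2:5]1`

Arrows in the drawing mark atoms through which ligands lend electrons to the metal, and neighbouring carbons with arrows are held side-on as one unit. At the start Ni2 bears di-tert-butylmethylphosphine and chloride. Beside those groups, Ni2 is bonded to C5, a methylene carbon. C5 is bonded to C4, and C4 carries H4 and a benzene ring. On the neighbouring carbon of that ring sits an oxadiazole, a five-membered ring with one oxygen and two adjacent nitrogens, and the oxadiazole carries a second benzene ring with a sulfonamide group at the para position. That aromatic tail stays away from Ni2 in the drawing, and the named atoms do the work.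

Which kind of step is this? As drawn, the step is a beta-hydride elimination at nickel. Which atoms move? In the drawing Ni2-H4 forms while C4-H4 breaks. The numbers you will meet next have one origin. OrbMol v2 (a neural network potential) produced both geometries and energies.

Now for what the drawing leaves open. Is H4 still far from the metal at the start? Though it is not drawn, at the start H4 and C4 are already held by Ni2, an agostic contact. Which groups face each other across Ni2? On Ni2, C5 lies opposite P6 at the start and the former H4 opposite Cl3 at the end, and no rearranged form was examined. And the electrons, how do they pair? All three points were computed with paired spins, as a singlet.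

Before you read the shapes, keep in mind what stands behind them. OrbMol v2 approximates ωB97M-V in def2-TZVPD.

Take the points in turn, beginning with the moving hydrogen. How far does it travel toward the metal? Ni2-H4 goes from 1.60 Å at the start to 1.45 Å at the saddle and to 1.44 Å at the end. And the bond it leaves? C4-H4 is 1.24 Å at the start. The saddle-point length of C4-H4 is left out, as the method fixes it less well. Now look at the carbons that stay with the metal. Ni2-C4 is 2.12 Å at the start. Ni2-C5 passes from 1.89 Å at the start to 2.01 Å at the saddle point. What happens inside the chain? C5-C4 measures 1.39 Å at the saddle point, against 1.46 Å at the start and 1.36 Å at the end. Turn now to the other ligands. At the start Ni2-P6 is 2.27 Å, at the transition state 2.20 Å, at the end 2.14 Å. Ni2-Cl3 is 2.21 Å at the saddle, against 2.17 Å at the start and 2.23 Å at the end. One angle completes the picture. At the start the angle C5-Ni2-Cl3 is 95°, at the transition state 92°, at the end 90°.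

What does all this cost in energy? Read the ground rules first. The measure is gas-phase electronic energy, from the first minimum; a small network taught on like steps at ωB97M-V/def2-TZVPD corrected each electronic energy. The climb from the start to the saddle point is a barrier of 2.6 kcal/mol. The path was traced from one starting conformer. And the whole way across? End minus start comes to 0.9 kcal/mol, and the two count as level. Two remarks go with these energies. In one direction, forward or back, the barrier lies near the error of the method. Zero-point energy is missing from the electronic energies, while a hydrogen moves in this step. Keep the frame of the whole account in view as you leave it. Just this step of the cycle was calculated.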